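Take the reaction as drawn and read it with the labels in view: `C1CC1[N+:1](=[CH2:3])[O-:7].c1coc([C:2]#[N:8])n1>>c1coc([C:2]2=[N:8][CH2:3][N:1](C3CC3)[O:7]2)n1`. The step drawn here, read from left to right, is a 1,3-dipolar cycloaddition of a nitrone to a nitrile. Which bonds have to be made, and which broken? Two bonds form, C3-N8 and O7-C2, and none breaks outright. What happens to the bonds already there? C3-N1 drops to a single bond, and N8-C2, drawn triple in the nitrile, is drawn double in the product. Now look at what these atoms carry. In the nitrone `[CH2:3]=[N+:1]([O-:7])C1CC1`, C3 is a methylene end with two hydrogens, and N1 bears the positive charge, the cyclopropyl group and O7, which holds the negative charge. In the nitrile `[N:8]#[C:2]c1ncco1`, C2 is the cyano carbon, attached to the ring carbon that stands between the oxygen and the nitrogen of a five-membered ring. And what do you get? The product `c1coc([C:2]2=[N:8][CH2:3][N:1](C3CC3)[O:7]2)n1` has a new five-membered ring, with no formal charge on N1 or O7; C3 is now a methylene between N8 and N1, and C2 bears O7. Electronic energies in the gas phase, barriers from the separated molecules; both levels on geometries from B3LYP-D3(BJ)/def2-SVP. From B3LYP-D3(BJ)/def2-SVP to B3LYP-D3(BJ)/def2-TZVP this step's barrier goes from 9.5 kcal/mol to 13.5 kcal/mol: by +4.0 kcal/mol. The 55 steps of its class computed alike show +4.8 kcal/mol in the median for that change, eight of ten between +4.1 kcal/mol and +5.5 kcal/mol: this step lies under the lower end of that span. What carries over to a next step computed alike is the barrier at B3LYP-D3(BJ)/def2-SVP plus the class's median, with an allowance of 0.7 kcal/mol, as an estimate of the barrier at B3LYP-D3(BJ)/def2-TZVP: in the class itself that held for eight of ten or more of the steps. This step itself: 9.5 kcal/mol at B3LYP-D3(BJ)/def2-SVP against 13.5 kcal/mol at B3LYP-D3(BJ)/def2-TZVP, 4.0 kcal/mol apart; with the median added 14.3 kcal/mol, 0.8 kcal/mol apart: outside the allowance. This step is one of the 55 steps counted.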